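`CCC(=O)/[CH:6]=[CH:9]/[CH2:8][O:4][C:7]#[N:3]`

A: Two bonds carry the change. N3-C6 forms and O4-C8 breaks. The starting material is `CCC(=O)/[CH:6]=[CH:9]/[CH2:8][O:4][C:7]#[N:3]`, the product `CCC(=O)[C@@H:6]([CH:9]=[CH2:8])[N:3]=[C:7]=[O:4]`.

B: Let me read the connectivity. O4 links the methylene carbon C8 to the cyanate carbon C7, and C7 bears the terminal nitrogen N3. C8 is attached to C9, and C9 is double-bonded to C6, the carbon next to the ketone.

A: Yes. In the product, N3 sits on C6, and the vinyl group is made of C9 and C8. C8-C9 rises to a double bond, and C9-C6 drops to a single bond. In the three-atom unit, C7-O4 rises to a double bond, while N3-C7, drawn triple at the start, is drawn double in the product.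

B: So the reacting atoms are N3, C7, O4, C8, C9 and C6. Do they close a ring at the saddle point?

A: They form a ring of six atoms there, and the ketone carbonyl is s-cis to the reacting C9-C6 double bond.

B: Then my questions. Where along the path does the transition state lie? How high is it? And do the two bonds change as a pair, or one after the other?

A: Conventions come in front of any number: unless something else is named, an energy here is an electronic energy at B3LYP-D3(BJ)/def2-SVP in the gas phase, and a barrier is counted from the minimum at the reactant end of the path. And the bond orders are of Wiberg's kind, in the IAO basis.

B: Begin at the reactant end. How do the ether linkage and the gap between nitrogen and carbon stand there?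

A: In the calculation, at 2% of the stretch of the path in which the bonds change the electronic energy at B3LYP-D3(BJ)/def2-SVP in the gas phase is 6.3 kcal/mol above the minimum at the reactant end of the path, with N3-C6 at 2.72 Å (bond order 0.02), O4-C8 at 1.55 Å (0.77).

B: Now the top of the profile. Where is it?

A: By the computed path, the transition state lies at 32% of the stretch of the path in which the bonds change.

B: And the two bonds at that place?

A: There, at 32% of the stretch of the path in which the bonds change the electronic energy at B3LYP-D3(BJ)/def2-SVP in the gas phase is 13.6 kcal/mol above the minimum at the reactant end of the path, with N3-C6 at 2.43 Å (bond order 0.17), O4-C8 at 2.03 Å (0.34).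

B: Which of the two has come further at that point?

A: By the bond orders, O4-C8 is further along than N3-C6 at the transition state.

B: Is there any resting place between the two events?

A: As for the profile, the path runs in one stage.

B: The height, then.

A: The path's own summit corresponds to a barrier of 13.6 kcal/mol in electronic energy above the minimum at the reactant end of the path at B3LYP-D3(BJ)/def2-SVP in the gas phase. A single point on the same geometry yields a barrier of 18.8 kcal/mol in electronic energy above the minimum at the reactant end of the path at ωB97M-V/def2-TZVP//B3LYP-D3(BJ)/def2-SVP in the gas phase.

B: And the sequence over the whole stretch?

A: Along the path O4-C8 changes before N3-C6.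

B: Give me the marks for each.

A: For the bond to oxygen, O4-C8 reaches half of its change at 26% of the stretch of the path in which the bonds change. For the bond to nitrogen, N3-C6 reaches half of its change at 63% of that stretch.

B: Finally the product end. What do the isocyanate nitrogen at C6 and the departed oxygen look like there?

A: At the close, at 99% of the stretch of the path in which the bonds change the electronic energy at B3LYP-D3(BJ)/def2-SVP in the gas phase is 15.1 kcal/mol below the minimum at the reactant end of the path, with N3-C6 at 1.52 Å (bond order 0.87), O4-C8 at 2.80 Å (0.01).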